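`C=C[C:7]#[N+:4][O-:1].FC(F)(F)/[N:2]=[CH:3]/c1ccccc1`

Two bonds have to be made in this step, C7-N2 and O1-C3, and you can see both in `C=C[C:7]#[N+:4][O-:1].FC(F)(F)/[N:2]=[CH:3]/c1ccccc1>>C=C[C:7]1=[N:4][O:1][C@H:3](c2ccccc2)[N:2]1C(F)(F)F`. The step drawn here, read from left to right, is a 1,3-dipolar cycloaddition of a nitrile oxide to an imine.

What does each molecule bring? The molecule on the left holds a chain of three atoms, C7, N4 and O1. C7 is triply bonded to N4, N4 carries a formal positive charge, and O1, singly bonded to N4, carries a formal negative charge. What sits on C7? A vinyl group is its one substituent. The molecule on the right holds the double bond N2-C3. What sits at the two ends of that bond? N2 bears a trifluoromethyl group, and C3 bears a hydrogen and a phenyl ring.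

Now follow the atoms. C7, at one end of the chain, bonds to N2, and O1, at the other end, bonds to C3. Does any bond have to break as drawn? None does: the triple bond C7-N4 drops to a double bond, N2-C3 drops to a single bond, and N4-O1 is drawn as a single bond on both sides of the arrow. At the saddle point the reacting atoms form a ring of five atoms.

What is new in the product? It has a five-membered ring closed by the two new bonds, and it carries no formal charges. C7 keeps the vinyl group, N2 keeps the trifluoromethyl group, and C3, bearing its hydrogen and phenyl ring, is now a stereocentre, drawn with a defined configuration.

Barriers from the separated molecules, in electronic energy, in the gas phase, on geometries optimised at B3LYP-D3(BJ)/def2-SVP. This step's barrier reads 15.6 kcal/mol at B3LYP/def2-SVP and 7.2 kcal/mol at B3LYP-D3(BJ)/def2-SVP, a move by -8.4 kcal/mol. That move has a median of -7.9 kcal/mol in its class (57 steps computed alike) and runs from -9.2 kcal/mol to -5.7 kcal/mol in eight of ten: this step lies inside that span. Add the class's median to a barrier at B3LYP/def2-SVP: in eight of ten or more of these steps the sum lay within 2.2 kcal/mol of the barrier at B3LYP-D3(BJ)/def2-SVP; on a next step of the class allow for as much. For this step too the sum came within the allowance: 7.7 kcal/mol, 0.5 kcal/mol from its barrier at B3LYP-D3(BJ)/def2-SVP; taken as it is, the barrier at B3LYP/def2-SVP misses that at B3LYP-D3(BJ)/def2-SVP by 8.4 kcal/mol; this step is itself among the 57 steps counted.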